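`C[C:6](=[O:4])[C:2](C1CCC1)=[C:3]=[O:7].[CH2:8]=[O:10]`

C2 of `C[C:6](=[O:4])[C:2](C1CCC1)=[C:3]=[O:7]` carries the cyclobutyl group; in `C[C:6](=[O:4])[C:2](c1ncco1)=[C:3]=[O:7]` the same atom carries the oxazol-2-yl group. Everything else is alike: C2 is bonded to C3 of the ketene unit and to C6 of the acetyl group, and the partner is formaldehyde, `C=O`. The reaction as drawn is `C[C:6](=[O:4])[C:2](C1CCC1)=[C:3]=[O:7].[CH2:8]=[O:10]>>C[C:6]1=[C:2](C2CCC2)[C:3](=[O:7])[O:10][CH2:8][O:4]1`. Two bonds form, O4-C8 and C3-O10. The product `C[C:6]1=[C:2](C2CCC2)[C:3](=[O:7])[O:10][CH2:8][O:4]1` holds a six-membered ring. Neither new bond touches C2. The varied group stands next to C3, which takes up O10, and next to C6, which bears O4.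

What should the swap do to the barrier? The forecaster reasoned that the barrier would depend on how electrophilic C3 is. It thought that the cyclobutyl group would donate weakly into the ketene and would offer no conjugation to the charge gathering near C2. The forecaster argued that the oxazol-2-yl ring would pull density away from the ketene and would sharpen C3. It reasoned that the pi system of the ring could spread charge from C2. The forecaster assumed that conjugation in the reactant would count against the ring, though it expected this to weigh less. It concluded that the oxazol-2-yl member would have the lower barrier. The forecaster guessed a size for the gap as well.

Unless something else is named, an energy here is an electronic energy at ωB97M-V/def2-TZVP on geometries from B3LYP-D3(BJ)/def2-SVP in the gas phase, and a barrier is counted from the separated molecules. On the order of the two barriers, the blind forecast that the oxazol-2-yl member would have the lower barrier holds: the barrier in electronic energy above the separated molecules at ωB97M-V/def2-TZVP//B3LYP-D3(BJ)/def2-SVP in the gas phase for the cyclobutyl member, 6.7 kcal/mol, is higher than that for the oxazol-2-yl member, 5.3 kcal/mol. The blind forecast of 2.0 kcal/mol for the gap by which the oxazol-2-yl member would lie below the other, both barriers taken in electronic energy above the separated molecules at ωB97M-V/def2-TZVP//B3LYP-D3(BJ)/def2-SVP in the gas phase, came out 0.6 kcal/mol too large, which counts as a hit. Read from one member to the other, the barrier in electronic energy above the separated molecules at ωB97M-V/def2-TZVP//B3LYP-D3(BJ)/def2-SVP in the gas phase of the cyclobutyl member lies 1.4 kcal/mol above that of the oxazol-2-yl member.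

What do the two transition states look like? By bond order is meant the Wiberg bond order in the IAO basis, at B3LYP-D3(BJ)/def2-SVP. C3-O10 is the forming bond at the atom next to the varied group. The calculation has 2.14 Å for O4-C8 and 2.11 Å for C3-O10 at the transition state of the oxazol-2-yl member, and 2.09 Å for O4-C8 and 2.12 Å for C3-O10 at the transition state of the cyclobutyl member. The two members are about the same in the C3-O10 distance, the mean share of their change in bond order that the two forming bonds have made and the synchronicity, all at the transition state.

O4-C8 joins the acetyl oxygen to the carbon of formaldehyde. At this bond, O4-C8 at the transition state of the cyclobutyl member, 2.09 Å, is shorter than that bond at the transition state of the oxazol-2-yl member, 2.14 Å.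

How evenly do the two forming bonds come along in each member? At the transition state of the cyclobutyl member, O4-C8 and C3-O10 are about equally far along, and at the transition state of the oxazol-2-yl member, C3-O10 and O4-C8 are about equally far along. Along the path, the transition state is early in both members.

Where does the step end? The reaction energy in electronic energy between the separate, relaxed molecules of the two sides at ωB97M-V/def2-TZVP//B3LYP-D3(BJ)/def2-SVP in the gas phase for the oxazol-2-yl member, -34.8 kcal/mol, and that for the cyclobutyl member, -35.5 kcal/mol, are about the same.

How far does the gap between the barriers hang on the method? The barrier in electronic energy above the separated molecules at B3LYP-D3(BJ)/def2-SVP in the gas phase for the cyclobutyl member, 2.6 kcal/mol, is higher than that for the oxazol-2-yl member, 0.7 kcal/mol.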